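The groups on the reacting atoms can be read straight off the drawing: `C[CH:8]=[N+:5]=[N-:1].C/[CH:7]=[N:9]/c1ccc(F)cc1>>C[C@H:8]1[N:5]=[N:1][N:9](c2ccc(F)cc2)[C@H:7]1C`. The step drawn here, read from left to right, is a 1,3-dipolar cycloaddition of a diazo compound to an imine. In the diazo compound, the carbon C8 carries a methyl group and one hydrogen, and it is double-bonded to N5, which is drawn with a formal plus charge. N5 is bonded in turn to the end nitrogen N1, which is drawn with a formal minus charge. In the imine, the carbon C7 carries a methyl group and one hydrogen and is double-bonded to N9. N9 carries a phenyl ring with a fluorine para to the nitrogen. Two bonds form: C8-C7 joins the two carbons, and N1-N9 joins the two end atoms of the new chain. C8-N5 drops to a single bond, and C7-N9 drops to a single bond. The product is a ring of five atoms, C8, N5, N1, N9 and C7, with no formal charge on N5 or N1. C8 and C7 are both stereocentres in the product as drawn. A barrier is counted from the separated molecules; every structure stays as optimised in the gas phase; a solvent model changes the energy alone; the level is B3LYP-D3(BJ)/def2-SVP throughout, and the kind of energy is electronic. This step's barrier is 11.0 kcal/mol in a conductor-like polarizable continuum model of acetonitrile and 10.5 kcal/mol in the SMD (solvation model based on density) continuum model of acetonitrile; the shift with the change of model is -0.5 kcal/mol. Across the 65 steps counted in this class, a median shift of -0.9 kcal/mol is found, and a span of -1.5 kcal/mol to -0.4 kcal/mol for eight of ten; this step is one of the counted; it lies within that span. If a further step of this class is in question, the barrier in the conductor-like model of acetonitrile less 0.9 kcal/mol serves as the estimate of the one in the SMD model of acetonitrile; the margin that goes with the estimate is 0.6 kcal/mol, the farthest that the span runs from its median; such a margin leaves each model's own error aside; more than half of the median shift is margin here (0.6 kcal/mol of 0.9 kcal/mol): the direction carries to a further step, the size much less so. This step's barrier by the rule is 11.0 kcal/mol less 0.9 kcal/mol, which is 10.1 kcal/mol, and the calculation in the SMD model of acetonitrile has 10.5 kcal/mol, a distance of 0.4 kcal/mol, inside the margin; the barrier in the conductor-like model of acetonitrile, left as it is, lies 0.5 kcal/mol from the value computed in the SMD model of acetonitrile.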